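I start with what is drawn. The reactant is `O=[C:7]=[N:2]C[CH:6]=[CH2:8]`, an open chain. N2 carries a double bond to C7, and C7 carries a second double bond to oxygen. From N2 a methylene carbon leads on to C6, and C6 is doubly bonded to the terminal C8. The product is `O=[C:7]1[N:2]2C[CH:6]2[CH2:8]1`. I compare the two drawings bond by bond.

C8-C7 forms. C6-N2 forms. C6-C8 drops to a single bond. N2-C7 drops to a single bond. The oxygen keeps its double bond to C7. I count the rings of the product as drawn: N2, C6 and the methylene carbon make a ring of three, and N2, C7, C8 and C6 make a ring of four, fused along the bond between N2 and C6. At the transition state the reacting atoms form a ring of four atoms.

How high is the climb? I have nothing for this molecule yet, and I turn to related reactions. What joins them?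

What makes these reactions one class: C8-C7 and C6-N2 form, and C6-C8 and N2-C7 change their bond order; one reactant molecule; the RGD1 data set, computed anew at B3LYP-D3(BJ)/def2-SVP. Nothing else is shared by rule. The numbers of the class are counted over the 37 reactions of this class from the RGD1 data set that we have computed anew, each with a path of our own that joins its two ends.

Before I take an energy I fix the convention: what follows is electronic energy at ωB97M-V/def2-TZVP on geometries from B3LYP-D3(BJ)/def2-SVP in the gas phase wherever nothing else is named, with each barrier counted from the minimum at the reactant end of the path.

Where does the middle of this set lie? The count over these paths yields a median barrier of the class of 75.4 kcal/mol in electronic energy above the minimum at the reactant end of the path. How wide is the spread? At one end stands a 10th-percentile barrier of the class of 54.2 kcal/mol. At the other end stands a 90th-percentile barrier of the class of 99.3 kcal/mol. The same count has a median reaction energy of the class of 43.3 kcal/mol in electronic energy.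

Now I apply the card to my case. As it came out, the class card's estimate of 75.4 kcal/mol for the barrier in electronic energy above the minimum at the reactant end of the path at ωB97M-V/def2-TZVP//B3LYP-D3(BJ)/def2-SVP in the gas phase, made without this reaction, came out 22.7 kcal/mol too high. How good is such an estimate over the set itself? The test yields a mean absolute error of 14.7 kcal/mol for the card's own estimate of the barrier in electronic energy (the median of the other members), each member left out in turn. In that same test, for 11% of the members the left-out estimate lies within two kcal/mol of the calculated barrier.

Next, the molecule's own path. The calculation finds a barrier of 52.7 kcal/mol in electronic energy above the minimum at the reactant end of the path at ωB97M-V/def2-TZVP//B3LYP-D3(BJ)/def2-SVP in the gas phase. And the far end of the path? Between the open chain and the bicycle lies a reaction energy of 26.1 kcal/mol in electronic energy between the minima at the two ends of the path at ωB97M-V/def2-TZVP//B3LYP-D3(BJ)/def2-SVP in the gas phase.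

The lengths remain. I take the carbon-carbon contact: the class card's estimate of 1.66 Å for C8-C7 at the transition state, made without this reaction, came out 0.09 Å too short. Then the carbon-nitrogen contact: the class card's estimate of 2.06 Å for C6-N2 at the transition state, made without this reaction, came out 0.02 Å too short. The optimised saddle point has C8-C7 at 1.75 Å and C6-N2 at 2.08 Å at the transition state. For the carbon-nitrogen contact the set also shows a 10th-percentile C6-N2 length of 1.83 Å at the transition states of the class.

Which of the two new bonds has come further? I need a measure, and the bond orders are of Wiberg's kind, in the IAO basis, at B3LYP-D3(BJ)/def2-SVP. By that measure, at the transition state, C8-C7 is further along than C6-N2. Where along the path does the top sit? By the calculation, the saddle point is central.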